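`O=[C:4]1[O:9][C@H:8]2[CH:6]=[CH:2][C@:3]1(C(F)(F)F)[C:11](c1ccco1)=[CH:7]2>>O=[C:4]=[O:9].FC(F)(F)[c:3]1[cH:2][cH:6][cH:8][cH:7][c:11]1-c1ccco1`

`O=[C:4]1[O:9][C@@H:8]2[CH:6]=[CH:2][C@@:3]1(C(F)(F)F)[C:11](C(F)(F)F)=[CH:7]2>>O=[C:4]=[O:9].FC(F)(F)[c:3]1[cH:2][cH:6][cH:8][cH:7][c:11]1C(F)(F)F`

The pair shown is made of two reactions of a single class: from left to right as drawn, a retro-Diels-Alder loss of carbon dioxide from the bicyclic adduct of a 2-pyrone and an alkyne each time.

The 2-furyl member and the trifluoromethyl member share one cage on the left-hand side: two bridgehead carbons, C3 and C8, joined by three bridges of two atoms each. C4 and O9 form the ester bridge, with the carbonyl on C4; C2 and C6 form one carbon bridge, C11 and C7 the other. C3 carries a trifluoromethyl group in both members, and C8 carries a hydrogen. Each left-hand side is one molecule. Each right-hand side is two: carbon dioxide and a substituted benzene.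

In both members C3-C4 and C8-O9 break, and no new link appears between atoms that were apart. C4 and O9 make up the carbon dioxide, in which O9-C4 rises to a double bond. The carbons C3, C2, C6, C8, C7 and C11 make up the benzene ring: C3-C2, C3-C11, C6-C8 and C8-C7, drawn single on the left, gain double-bond character, and C2-C6 and C11-C7, drawn double on the left, become ring bonds of the benzene.

The one group that changes sits on C11: a furan ring, attached through the carbon next to its oxygen, in the 2-furyl member, and another trifluoromethyl group in the trifluoromethyl member. On the left-hand side C11 is an end of C3-C11 and of C11-C7, and it stands next to C3, an end of the breaking bond C3-C4, with C7 between it and C8. On the right-hand side the group sits on ring carbon C11, next to C3 and its trifluoromethyl group.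

The level B3LYP-D3(BJ)/def2-SVP and electronic energy are common to the four reaction energies; both reaction energies are defined alike: the difference between the separate, relaxed molecules of the two sides, with the left-hand side subtracted; reactants and products keep their gas-phase structures, and the solvent model is applied to these in a single-point calculation; lower means further towards the negative; at 1.0 kcal/mol or less apart, two reaction energies are too close to call. In the gas phase the 2-furyl member shows a reaction energy of -49.1 kcal/mol, the trifluoromethyl member one of -50.4 kcal/mol; the difference comes to 1.3 kcal/mol, and the lower value belongs to the trifluoromethyl member. In a conductor-like polarizable continuum model of toluene, -47.6 kcal/mol is computed as the reaction energy of the 2-furyl member, -48.9 kcal/mol as that of the trifluoromethyl member; the trifluoromethyl member's reaction energy is the lower of the two, by 1.3 kcal/mol. The trifluoromethyl member's reaction energy less the 2-furyl member's equals the energy of an exchange on paper, in which the trifluoromethyl member's reaction runs forwards and the 2-furyl member's backwards. The step from the gas phase to the conductor-like model of toluene changes the reaction energy of the 2-furyl member by +1.5 kcal/mol and that of the trifluoromethyl member by +1.5 kcal/mol: the difference stays at -1.3 kcal/mol, the same to the tenth. In this class, where 326 pairs of 245 reactions are counted, by size, reaction energies shift by 1.6 kcal/mol in the median and differences change by 0.1 kcal/mol; eight in ten differences change by no more than 0.3 kcal/mol; ranking is possible in the gas phase for 247 pairs: in the conductor-like model of toluene the ranking comes out the same in 239, opposite in none, too close to call in 8; this pair is part of that count. If a further pair from the class is to be judged, the difference in the conductor-like model of toluene can be put equal to the one in the gas phase, a rule that is off by 0.3 kcal/mol or less eight times out of ten; the ranking is kept in 239 of 247 ranked pairs; for a single reaction energy the median shift is 1.6 kcal/mol, two times the difference's 0.1 kcal/mol or more; what is measured is the change of medium, not the error of the continuum model. The rule holds exactly here: the difference is the same to the tenth at both settings; the ranking is the same both times: the trifluoromethyl member lies lower in the gas phase and in the conductor-like model of toluene.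

How often such an estimate holds was counted on some computed cases of the class; for further cases it may hold less often.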